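`[F:3][C:4][F:5].CC(C)(Br)[C:9]#[CH:1]`

Two fluorine atoms, F3 and F5, sit on C4 of the carbene `[F:3][C:4][F:5]`, and C4 has no other neighbour. The alkyne `CC(C)(Br)[C:9]#[CH:1]` has a hydrogen on C1 at one end of its triple bond; at the other end, C9 carries a carbon that bears two methyl groups and a bromine atom. The product is `CC(C)(Br)[C:9]1=[CH:1][C@:4]1([F:3])[F:5]`, a single molecule made from both. As drawn, from left to right, this step is an addition of a singlet carbene to an alkyne (a cyclopropene forms).

No bond is gone between the two sides. Two bonds are new, C4-C1 and C4-C9, and both end at the carbene carbon. The product holds a three-membered ring of carbon atoms. C1-C9, drawn as a triple bond in the alkyne, is drawn as a double bond in that ring. C4 is the saturated ring atom, with four single bonds, two of them to fluorine; C1 and C9 are the two ring atoms of the double bond.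

The comparison is of electronic energies in the gas phase; each reaction energy is taken between the separate, relaxed molecules of the two sides; only the level of the energy changes: the geometries are those of B3LYP-D3(BJ)/def2-SVP. For this step the calculation gives a reaction energy of -55.1 kcal/mol at M06-2X/def2-TZVP and of -51.7 kcal/mol at ωB97M-V/def2-TZVP: the reaction energy shifts by +3.4 kcal/mol. In this class, with 239 steps counted, the same change of level shifts the reaction energy by +2.7 kcal/mol in the median, by +1.9 kcal/mol to +3.4 kcal/mol in eight of ten; among those counted, this step lies at the upper end of that span. For a further step in this class, the class's rule gives its reaction energy at ωB97M-V/def2-TZVP as the one at M06-2X/def2-TZVP plus 2.7 kcal/mol, give or take 0.8 kcal/mol, as far as that span reaches from the median; what the margin covers is the shift's spread among the counted steps, not the error of either level. For this step the rule yields -55.1 kcal/mol plus 2.7 kcal/mol, that is -52.4 kcal/mol; the value computed at ωB97M-V/def2-TZVP is -51.7 kcal/mol, a gap of 0.7 kcal/mol, inside the margin.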